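`[CH:6]#[CH:5].C[Si](C)(C)C[S:1][OH:2]`

Notes on this step, for later use. On the left, the alkyne has one hydrogen on C5, one on C6 and no other substituent, so the two carbons differ only by their labels, and the labels mark which carbon takes which atom. In the other molecule the sulfur, S1, is bonded to two atoms: O2, which carries H2, and a methylene carbon. That methylene carbon carries a silicon with three methyl groups, which puts the silicon one carbon away from S1. No bond on the silicon side forms or breaks.

The reaction as drawn: `[CH:6]#[CH:5].C[Si](C)(C)C[S:1][OH:2]>>C[Si](C)(C)C[S@@:1]([CH:5]=[CH2:6])=[O:2]`.

Now the right side, atom by atom. S1 keeps its methylene group, stays bonded to O2 and has gained C5. H2 has moved from O2 to C6, and C5 and C6 make up a vinyl group on S1. So two bonds form, C6-H2 and C5-S1, and one breaks, O2-H2. C6-C5 is drawn triple on the left and double on the right. The sulfur-oxygen link is drawn single on the left and double on the right, and S1 is drawn as a stereocentre on the right.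

The step drawn here, read from left to right, is a syn addition of a sulfenic acid to an alkyne over five centres, giving the vinyl sulfoxide.

For the numbers in these notes, by bond order is meant the Wiberg bond order in the IAO basis, and energies are given in electronic energy at B3LYP-D3(BJ)/def2-SVP in the gas phase and a barrier is counted from the complex of the two partners, unless something else is named. Along the path the bonds change in one stage.

Where do O2-H2, C6-H2 and C5-S1 stand at the opening of that stretch? 2% of the way along the stretch of the path in which the bonds change, the electronic energy at B3LYP-D3(BJ)/def2-SVP in the gas phase lies 4.6 kcal/mol above the complex of the two partners; C6-H2 measures 1.92 Å (bond order 0.06), C5-S1 measures 2.80 Å (0.08), O2-H2 measures 0.98 Å (0.80).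

Where does the transition state lie? The transition state lies at 51% of the stretch of the path in which the bonds change.

How high is it? The calculation places it at a 13.8 kcal/mol barrier at B3LYP-D3(BJ)/def2-SVP in the gas phase, in electronic energy, above the complex of the two partners. Right beside that comes a 17.8 kcal/mol barrier at ωB97M-V/def2-TZVP//B3LYP-D3(BJ)/def2-SVP in the gas phase, in electronic energy, above the complex of the two partners.

How far have the bond changes come at that point? Judged by how far the bond changes have come at the transition state, 37% on average (under 40% early, over 60% late), the transition state is early; the per cent of the stretch says where it lies on the way, which is another measure.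

Then O2-H2, C6-H2 and C5-S1 again: 75% of the way along the stretch of the path in which the bonds change, the electronic energy at B3LYP-D3(BJ)/def2-SVP in the gas phase lies 2.0 kcal/mol below the complex of the two partners; C6-H2 measures 1.12 Å (bond order 0.82), C5-S1 measures 2.20 Å (0.69), O2-H2 measures 1.68 Å (0.11).

At 75% of that stretch the path is not yet at its end: the energy there lies 20.5 kcal/mol above the minimum at the product end of the path. For the step, the calculation has a -22.5 kcal/mol reaction energy at B3LYP-D3(BJ)/def2-SVP in the gas phase, in electronic energy, between the minima at the two ends of the path.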